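`CC(=O)[CH:7]=[N+:9]=[N-:8].C[C:5](C=O)=[CH2:2]`

Five atoms carry every change in this step: C7, N9 and N8 of `CC(=O)[CH:7]=[N+:9]=[N-:8]`, and C5 and C2 of `C[C:5](C=O)=[CH2:2]`. At the saddle point these reacting atoms form a ring of five. What has to happen there can be read from the drawn structures. C7-C2 forms, and N8-C5 forms. C7-N9 drops to a single bond, and C2-C5 drops to a single bond. The acetyl group stays on C7; the methyl group and the aldehyde group stay on C5. The product is `CC(=O)[C@H:7]1[N:9]=[N:8][C@:5](C)(C=O)[CH2:2]1`.

What must be known before any height is quoted? The convention, and the origin of the structures. Here energies are given in electronic energy at B3LYP-D3(BJ)/def2-SVP in the gas phase, unless something else is named, and a barrier is counted from the separated molecules. The saddle point and the minima on both sides were optimised at B3LYP-D3(BJ)/def2-SVP; each other level is a single point on those structures.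

How high is the barrier at the level of the optimisation? The computed answer is a barrier in electronic energy above the separated molecules at B3LYP-D3(BJ)/def2-SVP in the gas phase that comes to 13.0 kcal/mol. What does the same quantity come to at each of the other four levels? Next stands a barrier in electronic energy above the separated molecules at B3LYP/def2-SVP//B3LYP-D3(BJ)/def2-SVP in the gas phase that comes to 21.1 kcal/mol. Then comes a barrier in electronic energy above the separated molecules at M06-2X/6-31G(d)//B3LYP-D3(BJ)/def2-SVP in the gas phase that comes to 14.9 kcal/mol. The fourth value is a barrier in electronic energy above the separated molecules at ωB97M-V/def2-TZVP//B3LYP-D3(BJ)/def2-SVP in the gas phase that comes to 17.7 kcal/mol. The fifth is a barrier in electronic energy above the separated molecules at ωB97X-D/6-311+G(d,p)//B3LYP-D3(BJ)/def2-SVP in the gas phase that comes to 17.3 kcal/mol.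

And what does closing the ring return? The optimisation level itself has a reaction energy in electronic energy between the separate, relaxed molecules of the two sides at B3LYP-D3(BJ)/def2-SVP in the gas phase that comes to -22.6 kcal/mol. In the same order of levels there is a reaction energy in electronic energy between the separate, relaxed molecules of the two sides at B3LYP/def2-SVP//B3LYP-D3(BJ)/def2-SVP in the gas phase that comes to -15.3 kcal/mol. After it stands a reaction energy in electronic energy between the separate, relaxed molecules of the two sides at M06-2X/6-31G(d)//B3LYP-D3(BJ)/def2-SVP in the gas phase that comes to -31.5 kcal/mol. The calculation then yields a reaction energy in electronic energy between the separate, relaxed molecules of the two sides at ωB97M-V/def2-TZVP//B3LYP-D3(BJ)/def2-SVP in the gas phase that comes to -27.8 kcal/mol. The remaining level has a reaction energy in electronic energy between the separate, relaxed molecules of the two sides at ωB97X-D/6-311+G(d,p)//B3LYP-D3(BJ)/def2-SVP in the gas phase that comes to -27.3 kcal/mol.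

How far does each barrier stand from the one at the level of the geometries, and in which direction? Set against B3LYP-D3(BJ)/def2-SVP, B3LYP/def2-SVP//B3LYP-D3(BJ)/def2-SVP raises the barrier, counted from the separated molecules, by 8.1 kcal/mol, both in electronic energy in the gas phase. Set against B3LYP-D3(BJ)/def2-SVP, M06-2X/6-31G(d)//B3LYP-D3(BJ)/def2-SVP raises the barrier, counted from the separated molecules, by 2.0 kcal/mol, both in electronic energy in the gas phase. Set against B3LYP-D3(BJ)/def2-SVP, ωB97M-V/def2-TZVP//B3LYP-D3(BJ)/def2-SVP raises the barrier, counted from the separated molecules, by 4.8 kcal/mol, both in electronic energy in the gas phase. Set against B3LYP-D3(BJ)/def2-SVP, ωB97X-D/6-311+G(d,p)//B3LYP-D3(BJ)/def2-SVP raises the barrier, counted from the separated molecules, by 4.3 kcal/mol, both in electronic energy in the gas phase.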